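What does it cost to close these two open molecules into one ring? Let us put the step on the board: `CC(=O)[C:5]#[N+:4][N-:8]C.CN(C)C(=O)[C:2]#[N:3]>>CC(=O)[c:5]1[n:4][n:8](C)[c:2](C(=O)N(C)C)[n:3]1`. As drawn, from left to right, this step is a 1,3-dipolar cycloaddition of a nitrile imine to a nitrile. Partner A is `C[N-:8][N+:4]#[C:5]C(C)=O`, which bears N4, C5 and N8, and partner B is `CN(C)C(=O)[C:2]#[N:3]`, which bears C2 and N3.

We start with what the drawing tells us. In partner A, N4 carries the positive formal charge and sits between C5 and N8. N8 carries the negative formal charge and a methyl group, and C5 carries the acetyl group. In partner B, C2 carries the dimethylamide group and is triple-bonded to N3. On the right stands a five-membered ring. The bonds that form are C5-N3 and N8-C2. On the left, C5-N4 and N3-C2 are both drawn triple. That leaves us several things to ask. Do the new bonds arrive in one stage, or does something lie between the two ends of the path? Where does the saddle point lie on the way from the partners to the ring? Which partner hands over electrons, and what does each pay to take up its shape?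

Let us go to the saddle point itself. The optimised structure has lengths of 2.09 Å for C5-N3 and 2.34 Å for N8-C2 at the transition state. In the finished ring we find C5-N3 at 1.36 Å at the product end of the path and N8-C2 at 1.37 Å. To say how far each bond has travelled, we need a measure. Bond orders are Wiberg bond orders in the IAO basis and charges are IAO charges, at B3LYP-D3(BJ)/def2-SVP. The two new bonds show C5-N3 with a bond order of 0.28 at the transition state and N8-C2 with a bond order of 0.17. The two bonds drawn triple on the left show C5-N4 with a bond order of 1.97 and N3-C2 with a bond order of 2.63. The two forming bonds have made 17% of their change in bond order on average, and this is an early transition state. Turning to the path as a whole, the path runs in one stage. As for the sequence, along the path N8-C2 lags behind C5-N3.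

Now the electrons. Which way do they move between the partners? The gap from the HOMO of partner B to the LUMO of partner A at B3LYP-D3(BJ)/def2-SVP, 6.0 eV, is larger than the gap from the HOMO of partner A to the LUMO of partner B at B3LYP-D3(BJ)/def2-SVP, 5.0 eV. On the charges, partner A has given up 0.04 e of charge at the transition state, and partner B has taken up 0.04 e of charge at the transition state.

Next come the energies. Unless something else is named, an energy here is an electronic energy at ωB97M-V/def2-TZVP on geometries from B3LYP-D3(BJ)/def2-SVP in the gas phase, and a barrier is counted from the complex of the two partners. What does each partner pay to take up its shape? The electronic distortion energy of partner B at B3LYP-D3(BJ)/def2-SVP in the gas phase, 1.5 kcal/mol, is smaller than that of partner A, 15.0 kcal/mol. Set against that payment we have an electronic interaction energy of -16.7 kcal/mol between the two distorted partners at the transition state at B3LYP-D3(BJ)/def2-SVP in the gas phase. Now back to the question we opened with. The calculation gives a 13.3 kcal/mol barrier in electronic energy above the complex of the two partners at ωB97M-V/def2-TZVP//B3LYP-D3(BJ)/def2-SVP in the gas phase. And where does the step end? It ends with a reaction energy in electronic energy between the minima at the two ends of the path at ωB97M-V/def2-TZVP//B3LYP-D3(BJ)/def2-SVP in the gas phase that comes to -79.9 kcal/mol.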